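Groups next to the gold first, read off this step: `[Au+:5]<-1(<-[P:1](c2ccccc2)(c2ccccc2)c2ccccc2)<-[C:4](#[CH:3]1)CN[C:6](=[O:2])[C@H]1Nc2c(c(cc(c2)C)C)C(=O)C1>>[Au:5](/[CH:3]=[C:4]1/[O:2][C:6](=[NH+]C1)[C@@H]1CC(c2c(cc(C)cc2C)N1)=O)<-[P:1](c1ccccc1)(c1ccccc1)c1ccccc1`. At the start Au5 bears triphenylphosphine, and the terminal alkyne C3-C4 sits on the same metal side-on. O2 sits on the amide carbon C6, and C6 reaches C4 through a nitrogen and a methylene carbon. The step is the attack of an amide oxygen on an alkyne bound to gold. As drawn, C4-O2 forms, and Au5-C4 breaks, closing a five-membered ring. The energies and coordinates come from the neural network potential OrbMol v2. The whole is a cation with one charge, computed without a counterion.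

The forecaster had the drawing, the kind of step, the method and a note on the starting form, and no number. The forecaster took the metal fragment for a linear cation, with triphenylphosphine, a strong donor, softening the gold a little while the side-on terminal alkyne stayed well activated. It judged that attack by O2 at the internal carbon C4 was an exo closure that left the gold on the unhindered terminal carbon C3 as a vinyl carbon. The amide oxygen seemed a good neutral nucleophile on a short, flexible tether, leaving alkyne bending and angle strain at the forming ring as the main costs, and the forecaster settled on a modest barrier, perhaps nudged up by contact between the cation and the amide or ring amine at the start. It reasoned that trading a weak side-on bond and a carbon-carbon pi bond for a carbon-oxygen sigma bond and a strong metal-vinyl bond was clearly downhill, with the charge spread over a protonated oxazoline-type ring, though charge separation from the metal and ring strain capped the gain. The forecaster expected an exothermic step with a low barrier to have a fairly early saddle point, with the bond from C4 to O2 still long. It also reasoned that the metal had to slip toward C3 before the oxygen bonded fully, which pulled Au5-C4 well out from its starting length.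

OrbMol v2 aims to copy ωB97M-V/def2-TZVPD; a small network trained at that level on similar steps corrected the electronic energies. Now the energies. The scale is gas-phase electronic energy, from the starting form. The step climbs over a barrier of 10.4 kcal/mol. The barrier comes from one starting conformer. The forecast of 10.5 kcal/mol for the barrier ended up 0.1 kcal/mol too high. The second minimum sits 1.9 kcal/mol above the first, which leaves 8.5 kcal/mol for the reverse step. The guess for the end minus the start, -15.0 kcal/mol, was 16.9 kcal/mol too low.

On to the geometry. Au5-C3 moves from 2.23 Å through 2.11 Å at the top to 2.06 Å, and C3-C4 is 1.22 Å at the outset, 1.26 Å at the top and 1.31 Å at the finish. O2-C6 is 1.21 Å at the outset, 1.24 Å at the top and 1.29 Å at the finish. At the top the angle Au5-C3-C4 comes to 110°; it is 80° at the outset and 121° at the finish, and at the top the angle P1-Au5-C3 is 173°, at the finish 166°. At the top C4-O2 is 1.95 Å, at the finish 1.48 Å. The guess for C4-O2 at the transition state, 2.05 Å, came out 0.10 Å too long. Au5-C4 comes to 2.80 Å at the top, against 2.35 Å at the outset and 2.96 Å at the finish. On Au5-C4 at the transition state the forecaster gave 2.65 Å, which is 0.15 Å too short.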